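`c1cc(-c2cc[c:5]([N+:1]#[C-:2])cc2)co1`

Two bonds carry this whole lesson, C5-N1 and C5-C2; keep your eye on both as you read the reaction as drawn: `c1cc(-c2cc[c:5]([N+:1]#[C-:2])cc2)co1>>c1cc(-c2cc[c:5]([C:2]#[N:1])cc2)co1`. As drawn, from left to right, this step is a rearrangement of an isocyanide to a nitrile.

Which of the two forms, and which breaks? Read the labels with me. On the left, C5 is bonded to N1, and C2 stands at the end of the chain, bonded to N1 alone. On the right, C5 is bonded to C2, and now N1 is the end atom, bonded to C2 alone. You can see what that means for the two bonds: C5-N1 breaks and C5-C2 forms, in the same step. That makes one bond formed and one bond broken. What about the link between N1 and C2? It is drawn as a triple bond on both sides, so it gets no word of change from us today. Now look at the formal charges. The left-hand structure carries a plus on N1 and a minus on C2, and the right-hand structure carries no formal charge at all. Count the atoms on each side and you will find the same set, so the two structures are isomers.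

What does the step bear at its reacting atoms? Start with C5. It belongs to a benzene ring, and each of the two ring carbons beside it carries one hydrogen. Directly across the ring from C5 stands the carbon that bears the second ring of the molecule, a furan. That benzene ring has six members. The furan has five, four carbons and one oxygen, and it is attached through a carbon with one ring carbon between it and the oxygen. And N1 and C2? They bear no group of their own: on either side, each is bonded just to the other and, at one of the two, to C5. Both rings are drawn alike on the left and on the right. So where on the path between these two structures does the saddle point lie?

Energies are electronic, at B3LYP-D3(BJ)/def2-SVP in the gas phase, counted from the minimum at the reactant end of the path; how far a bond has come means the share made of its change in Wiberg bond order between the path's two ends. The barrier comes to 41.9 kcal/mol, the reaction energy to -19.5 kcal/mol. At the saddle point C5-C2 measures 1.63 Å (bond order 0.70) and C5-N1 measures 1.79 Å (bond order 0.44). 62%: so far, on the mean, the two forming and breaking bonds have come at the saddle point; over 195 steps of the class, computed alike, the median is 61%, and the middle eight tenths run from 53% to 62%: this step lies at the upper edge of that span, within a point of its end. Its class beside two others computed alike, in the order of their median reaction energies; each gives that median and the median of how far the bonds have come at the saddle points: 67 steps of the kind a diimide reduction of an alkyne: -89.5 kcal/mol, 15%; this step's own class, 195 steps: -19.3 kcal/mol, 61%; 408 steps of the kind a cheletropic loss of sulfur dioxide from a 3-sulfolene to a diene: +1.1 kcal/mol, 54%. Eight of ten or more of the steps of this step's class keep within 8 points of its median; allow for as much on a next step of the class. At the more reliable ωB97M-V/def2-TZVP the median reaction energy for the cheletropic loss of sulfur dioxide from a 3-sulfolene to a diene would be about +14 kcal/mol in place of +1.1 kcal/mol.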